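How high is the barrier of this step, and where on the path does its transition state stand, when all one has to begin with is the drawing?

Start with what the forecaster had: the structures, the bonds that change, the level and the medium, with no number of the calculation in sight. Here is the drawing it worked from: `C[S:2]C(F)(F)F.COc1ccc([C:7](=[O:1])[O:8][OH:6])cc1>>C[S@:2](C(F)(F)F)=[O:6].COc1ccc([C:7]([OH:1])=[O:8])cc1`. As drawn, from left to right, this step is an oxidation of a sulfide or thiophene at sulfur by a peracid. Partner A is `C[S:2]C(F)(F)F`, which bears S2, and partner B is `COc1ccc([C:7](=[O:1])[O:8][OH:6])cc1`, which bears O1, H6, O6, C7 and O8.

Read the drawing slowly, atom by atom, the way you would at your desk. S2 carries a methyl group and a trifluoromethyl group. In the other molecule H6 is bound to O6, O6 is joined to O8, and O8 is joined to C7. C7 also carries O1 as a carbonyl oxygen, along with a benzene ring that bears a methoxy group. Now compare the two sides. S2-O6 forms and H6-O1 forms, while O6-H6 breaks and O6-O8 breaks. On the drawn product side, O8-C7 rises to a double bond and C7-O1 drops to a single bond, so the second molecule leaves as a carboxylic acid. The methyl group, the trifluoromethyl group, the ring and its methoxy group stand alike on both sides. Keep the four forming and breaking bonds in mind; the lengths further on concern them.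

Now follow the forecaster's thinking. The forecaster reasoned that the trifluoromethyl group on S2 would draw density away and make the sulfur a poor nucleophile. That should push the barrier up. It expected only a small effect from the methoxy group. The forecaster assumed that counting from separated molecules would add an entropic cost. It inferred a figure for the barrier from these points. The forecaster reasoned that a weak nucleophile would need a transition state reached late along the stretch of O6-O8. It expected a stretched O6-O8 and an O6-H6 that would stay almost intact. The forecaster concluded that the transition state would be late.

We turn to the calculation, and we take your questions one at a time. Unless something else is named, an energy here is a free energy (harmonic, 1 M) at ωB97M-V/def2-TZVP on geometries from B3LYP-D3(BJ)/def2-SVP in the gas phase, and a barrier is counted from the separated molecules.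

Take the energy at the saddle point partner by partner. The 1.2 kcal/mol of electronic energy to distort partner A, the 33.1 kcal/mol of electronic energy to distort partner B and the electronic interaction energy of -21.1 kcal/mol between them add up to the barrier of 13.2 kcal/mol in electronic energy above the separated molecules at B3LYP-D3(BJ)/def2-SVP in the gas phase. The figure you asked about is a barrier in free energy (harmonic, 1 M) above the separated molecules at ωB97M-V/def2-TZVP//B3LYP-D3(BJ)/def2-SVP in the gas phase that comes to 31.3 kcal/mol. The blind forecast of 27.0 kcal/mol for the barrier in free energy (harmonic, 1 M) above the separated molecules at ωB97M-V/def2-TZVP//B3LYP-D3(BJ)/def2-SVP in the gas phase lies 4.3 kcal/mol under the calculated value. Across the whole step the calculation finds a -37.3 kcal/mol reaction energy in free energy (harmonic, 1 M) between the separate, relaxed molecules of the two sides at ωB97M-V/def2-TZVP//B3LYP-D3(BJ)/def2-SVP in the gas phase.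

Next come the bonds at O6, one at a time. Along O6-H6 the path runs from an O6-H6 distance of 0.99 Å at the reactant end of the path to an O6-H6 distance of 1.03 Å at the transition state. The forecast of 1.02 Å for O6-H6 is 0.01 Å shorter than the calculated value and counts as a hit. Along O6-O8 it runs from an O6-O8 distance of 1.42 Å at the reactant end of the path to an O6-O8 distance of 1.89 Å at the transition state. The forecast of 1.95 Å for O6-O8 is 0.06 Å longer than the calculated value and counts as a hit. The two forming bonds belong to the same structure, which has an S2-O6 distance of 2.03 Å and an H6-O1 distance of 1.54 Å. The optimised product end has an S2-O6 distance of 1.52 Å at the product end of the path and an H6-O1 distance of 1.00 Å.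

Now look at the electrons between the two molecules, beginning with their frontier orbitals. The gap from the HOMO of partner B to the LUMO of partner A at B3LYP-D3(BJ)/def2-SVP, 7.0 eV, is larger than the gap from the HOMO of partner A to the LUMO of partner B at B3LYP-D3(BJ)/def2-SVP, 5.6 eV. A word on terms for what comes now: by bond order is meant the Wiberg bond order in the IAO basis, by charge the IAO charge, at B3LYP-D3(BJ)/def2-SVP. At the saddle point the charge has moved between the molecules. Partner A has given up 0.49 e of charge at the transition state, and partner B has taken up 0.49 e of charge at the transition state.

The motion across the saddle point is the next thing to look at, and the optimised structure has a single imaginary frequency of 385i cm-1. Within that mode, S2-O6 makes up 47% of the stretching of the four forming and breaking bonds in the imaginary mode, and O6-O8 makes up 45% of the stretching of the four forming and breaking bonds in the imaginary mode. H6-O1 makes up 6% of the stretching of the four forming and breaking bonds in the imaginary mode, and O6-H6 makes up 2% of the stretching of the four forming and breaking bonds in the imaginary mode.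

The remaining question is how far each bond has come. Begin with the two bonds that break. The bond order of O6-H6 at the transition state, 0.67, is larger than that of O6-O8, 0.45. The two forming bonds come next. The bond order of H6-O1 at the transition state, 0.20, is smaller than that of S2-O6, 0.52. Measured against each bond's own whole change, S2-O6 has covered 44% of the way to its product bond order at the transition state, and O6-O8 has covered 55% of the way to its product bond order. H6-O1 has covered 20% of the way to its product bond order, and O6-H6 has covered 16% of the way to its product bond order. On average the four forming and breaking bonds stand at 33% of their change in bond order. The blind forecast that the transition state would be late does not hold: the saddle point is early.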